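Reacting atoms, as drawn. In the azine `C[c:4]1[n:7][n:5][cH:10][n:3][n:8]1`, a methyl group sits on C4 and a hydrogen on C10, and these two carbons stand opposite each other across the ring. In the alkene `CS/[CH:2]=[CH:1]/C`, C2 bears a methylthio group, attached through sulfur, and C1 bears a methyl group; each of the two carbons also has one hydrogen, and the two groups are drawn trans across C2-C1. Both sides of the step as drawn: `C[c:4]1[n:7][n:5][cH:10][n:3][n:8]1.CS/[CH:2]=[CH:1]/C>>CS[C@@H:2]1[C@@:4]2(C)[N:7]=[N:5][C@H:10]([N:3]=[N:8]2)[C@H:1]1C`.

As drawn, from left to right, this step is a Diels-Alder reaction of an azine with an alkene or allene.

The azine ring is six-membered, with four nitrogens and two carbons. The product side holds one molecule, `CS[C@@H:2]1[C@@:4]2(C)[N:7]=[N:5][C@H:10]([N:3]=[N:8]2)[C@H:1]1C`, with all the atoms of both reactants. Two bonds form, C4-C2 and C10-C1. The methyl-bearing azine carbon is now bonded to the sulfur-bearing alkene carbon, and the azine carbon with the hydrogen to the methyl-bearing alkene carbon. No bond breaks as drawn. C2-C1 drops to a single bond. C4-N7, C4-N8, N5-C10 and N3-C10 each drop to a single bond, while N7-N5 and N8-N3 each rise to a double bond. The product is bicyclic, with C4 and C10 as bridgeheads joined by three bridges of two atoms each: N7 and N5, N8 and N3, C2 and C1. C4, C10, C2 and C1 are all drawn as stereocentres.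

Geometries, harmonic frequencies and energies are all computed at B3LYP-D3(BJ)/def2-SVP in the gas phase; in this class two molecules become one; each reaction energy is the difference between the separate, relaxed molecules of the two sides: what the product side has, less what the reactant side has. The electronic reaction energy of this step, -21.0 kcal/mol, becomes -16.6 kcal/mol with zero-point energy: the correction amounts to +4.4 kcal/mol. The correction is a change in zero-point energy, the energy that every vibration keeps even at absolute zero: one molecule made from two has more vibrations than the two had together. Leaving the class aside and counting all 22,029 computed steps in which two molecules become one, none larger than 28 non-hydrogen atoms, the corrections centre on a median of +4.5 kcal/mol, with four in five between +3.4 kcal/mol and +5.6 kcal/mol; without a class to go by, the estimate is the electronic reaction energy plus 4.5 kcal/mol, give or take 1.1 kcal/mol. That margin comes from the classes counted, most of them cycloadditions, and holds less often outside them. Set apart as this class, 586 counted steps show a median correction of +4.1 kcal/mol, with +3.6 kcal/mol to +4.6 kcal/mol for four in five; this step lies inside that range. To estimate the reaction energy with zero-point energy of a further step of this class, add 4.1 kcal/mol to its electronic reaction energy and allow 0.5 kcal/mol (how far that range reaches from its median); what the margin covers is the correction's spread, not the error of a reaction energy. On this step the coarser rule gives -16.5 kcal/mol against -16.6 kcal/mol computed: 0.1 kcal/mol apart, inside the coarser rule's margin of 1.1 kcal/mol. By the class's rule the estimate is -21.0 kcal/mol plus 4.1 kcal/mol, or -16.9 kcal/mol: a gap of 0.3 kcal/mol to the computed -16.6 kcal/mol, inside that rule's margin of 0.5 kcal/mol; the nearer estimate is the coarser one.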